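A: The forecaster thought at once of a hydrogen shift across the ring. Look at `C[Si](C)(C)O[C:3]1=[CH:5][CH:7]=[CH:6]C[CH2:1]1` going to `C[Si](C)(C)O[C:3]1=[CH:1]C[CH2:6][CH:7]=[CH:5]1`. H1 leaves the saturated carbon C1, which is bonded to the siloxy-bearing C3, and ends up on C6 at the other end of the diene.

B: Then H1-C1 breaks and H1-C6 forms. What did the forecaster make of the two ends?

A: The forecaster reasoned that the siloxy group would give up some of its conjugation when C3 goes from a terminal to an internal diene carbon. It expected the two sides to lie close in energy, so that the transition state should lean toward neither of them.

B: And the climb?

A: The forecaster argued that the six-membered ring would already bring H1 and the diene end into a suitable arrangement. It also thought that the carbons would stand some way apart, so that the hydrogen would have to stretch between them. The forecaster judged the intrinsic barrier of a shift like this to be high, and it expected the siloxy group to bring it down somewhat.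

B: The geometry of the saddle point?

A: The forecaster pictured H1 about midway between C1 and C6. It guessed that both partial bonds would be stretched to similar lengths, with the bond to C1 the shorter of the pair.

B: Good. Now the optimised structures. Where does H1 start?

A: The reactant minimum has an H1-C1 distance of 1.11 Å at the reactant end of the path. At the saddle point the calculation finds an H1-C1 distance of 1.53 Å at the transition state. On that breaking bond, the forecast of 1.40 Å for H1-C1 was 0.13 Å too short, which counts as a hit.

B: And the new bond?

A: The same structure shows an H1-C6 distance of 1.51 Å. The forecast of 1.43 Å for H1-C6 was 0.08 Å too short, which counts as a hit.

B: Is that saddle point a clean one, and what moves in it?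

A: It carries a single imaginary frequency of 1531i cm-1. Within that mode, of the stretching of the two forming and breaking bonds in the imaginary mode, H1-C6 makes up 51%.

B: How does the path itself run?

A: The path has a single stage, and along the path H1-C1 and H1-C6 change together.

B: I want bond orders next. Which kind?

A: A word on definitions: bond orders are Wiberg bond orders in the IAO basis and charges are IAO charges, at B3LYP-D3(BJ)/def2-SVP. The hydrogen has an H1-C1 bond order of 0.43 at the transition state and an H1-C6 bond order of 0.44.

B: How about the carbon skeleton between C1 and C6?

A: Along the chain one finds a C1-C3 bond order of 1.34, a C3-C5 bond order of 1.35 and a C5-C7 bond order of 1.47. The remaining link has a C7-C6 bond order of 1.38.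

B: How far along is the transfer as a whole?

A: On average the two forming and breaking bonds stand at 51% of their change in bond order. As for the place of the saddle point on the path, the blind forecast that the transition state would be central holds: this is a central transition state.

B: Then the energies. State the convention.

A: Here it is: unless something else is named, an energy here is an electronic energy at ωB97M-V/def2-TZVP on geometries from B3LYP-D3(BJ)/def2-SVP in the gas phase, and a barrier is counted from the minimum at the reactant end of the path. Between the two ends the calculation gives a 1.8 kcal/mol reaction energy in electronic energy between the minima at the two ends of the path at ωB97M-V/def2-TZVP//B3LYP-D3(BJ)/def2-SVP in the gas phase.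

B: Does a continuum medium touch the barrier?

A: Going from the gas phase to a conductor-like polarizable continuum model of acetonitrile at B3LYP-D3(BJ)/def2-SVP, in electronic energy, moves the barrier, counted from the reactant at its lowest located minimum, by 0.1 kcal/mol, which counts as about the same.

B: And the height of the barrier itself?

A: The climb to the saddle point comes out as a 46.2 kcal/mol barrier in electronic energy above the minimum at the reactant end of the path at ωB97M-V/def2-TZVP//B3LYP-D3(BJ)/def2-SVP in the gas phase. The blind forecast of 36.0 kcal/mol for the barrier in electronic energy above the minimum at the reactant end of the path at ωB97M-V/def2-TZVP//B3LYP-D3(BJ)/def2-SVP in the gas phase was 10.2 kcal/mol too low.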